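I start where nothing has changed yet. Two separate molecules lie in front of me. One is `Br[C:9]#[N+:7][O-:5]`, a chain of four atoms: bromine on C9, then N7, then O5. As drawn, N7 carries the positive formal charge and O5 the negative one. The other is `COC(=O)[C:1]#[C:4]C(C)(C)C`. Its triple bond runs from C1 to C4. C1 bears the methyl ester group. C4 bears the tert-butyl group.

Now the far end. The product is `COC(=O)[c:1]1[o:5][n:7][c:9](Br)[c:4]1C(C)(C)C`. I trace its ring atom by atom: C1, O5, N7, C9, C4, and back to C1. That is a five-membered ring. The bromine is still on C9. The ester group is still on C1, and the tert-butyl group is still on C4.

I commit to the list of bonds. C9-C4 forms. O5-C1 forms. Those are the two new bonds, one at each end of the three-atom chain. The drawn triple bonds of both partners are gone in the product. No bond breaks outright. At the transition state the reacting atoms form a ring of five atoms.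

What is open? How many stages does the path have? Where on it does the transition state lie? How high is the barrier? How do the two new bonds stand at each point I look at?

I need two conventions in place. For the bonds, by bond order is meant the Wiberg bond order in the IAO basis, by charge the IAO charge. For the energies, what follows is electronic energy at B3LYP-D3(BJ)/def2-SVP in the gas phase wherever nothing else is named, with each barrier counted from the complex of the two partners.

I take the number of stages as my opening question, and the calculation finds that the path has a single stage. Good. I walk one path, with one saddle point to locate.

I begin the walk near its reactant end. Here I look at the two gaps, from C9 to C4 and from O5 to C1. In the computed path, at 4% of the stretch of the path in which the bonds change the electronic energy at B3LYP-D3(BJ)/def2-SVP in the gas phase is 13.5 kcal/mol above the complex of the two partners, with C9-C4 at 2.60 Å (bond order 0.08), O5-C1 at 2.51 Å (0.06).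

I move on. Where is the top? On this path the transition state lies at 25% of the stretch of the path in which the bonds change. Taking the bonds as the measure, judged by how far the bond changes have come, the transition state is early.

How high is that top? The path's own answer is a 16.5 kcal/mol barrier in electronic energy above the complex of the two partners at B3LYP-D3(BJ)/def2-SVP in the gas phase. On the same geometries a second level gives an 18.8 kcal/mol barrier in electronic energy above the complex of the two partners at ωB97M-V/def2-TZVP//B3LYP-D3(BJ)/def2-SVP in the gas phase.

Now I go past the top. I keep my eyes on the same two gaps, and on the energy beside them. What do the two new bonds look like on the product side of the saddle point? For this stretch the calculation has at 51% of the stretch of the path in which the bonds change the electronic energy at B3LYP-D3(BJ)/def2-SVP in the gas phase is 7.4 kcal/mol above the complex of the two partners, with C9-C4 at 2.01 Å (bond order 0.61), O5-C1 at 2.03 Å (0.47).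

One question is left, the one about the two bonds side by side. At which point of the path does each of them reach the middle of its own change? For the carbon-carbon bond, C9-C4 reaches half of its change at 51% of the stretch of the path in which the bonds change. For the oxygen-carbon bond, O5-C1 reaches half of its change at 58% of that stretch.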